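Which bonds have to be made and broken in `C[S@@:2](=[O:1])[S:6][CH2:7]c1ccccc1F>>C[S:2][OH:1].Fc1ccccc1[CH:7]=[S:6]`?

The step drawn here, read from left to right, is a syn elimination of a thiosulfinate over five centres, giving a thiocarbonyl compound and a sulfenic acid.

H7-O1 forms, while H7-C7 and S6-S2 break. C7-S6 rises to a double bond, and S2-O1 drops to a single bond. At the transition state the reacting atoms O1, S2, S6, C7 and H7 form a ring of five atoms.

On the left stands one molecule, the thiosulfinate `C[S@@:2](=[O:1])[S:6][CH2:7]c1ccccc1F`. Its S2 is a sulfur centre of defined configuration, carrying a methyl group, with O1 doubly bonded to it and S6 singly bonded to it. C7 is a methylene carbon that holds H7 and a second hydrogen, and it is attached to a benzene ring with a fluorine on the neighbouring ring carbon. On the right stand two molecules. The sulfenic acid `C[S:2][OH:1]` is a methyl-bearing sulfur with a hydroxyl group made of O1 and the former H7. The thiocarbonyl compound `Fc1ccccc1[CH:7]=[S:6]` has S6 as its thiocarbonyl sulfur and C7 as its thiocarbonyl carbon. In the sulfenic acid S2 has two neighbours, and the configuration drawn at S2 in the thiosulfinate has no counterpart there.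

In this class one molecule becomes two; each reaction energy is the difference between the separate, relaxed molecules of the two sides: what the product side has, less what the reactant side has; the geometries, the harmonic frequencies and the energies all come from one level, B3LYP-D3(BJ)/def2-SVP in the gas phase. This step's reaction energy: 12.4 kcal/mol in electronic energy, 10.5 kcal/mol with zero-point energy; the correction is -1.9 kcal/mol. Every vibration keeps some energy even at absolute zero, its zero-point energy; where one molecule splits, some of its vibrations turn into translation and rotation of the two parts, which takes from the product side's zero-point energy. Leaving the class aside and counting all 8,144 computed steps in which one molecule becomes two, none larger than 24 non-hydrogen atoms, the middle one of the corrections is -3.8 kcal/mol; four in five stay between -5.0 kcal/mol and -2.4 kcal/mol; so a step of no known class is estimated by its electronic reaction energy less 3.8 kcal/mol, with 1.4 kcal/mol as the margin. Narrowed to this class (83 counted steps) the median correction is -2.5 kcal/mol and four in five fall between -2.8 kcal/mol and -2.0 kcal/mol; the step told here stands over that range. The finer rule puts the reaction energy with zero-point energy of a further step of the class at its electronic reaction energy less 2.5 kcal/mol, margin 0.5 kcal/mol, that range's farthest reach from its median; neither margin says how accurate a reaction energy is at this level: each measures the spread of the correction. On this step, by the count of molecules alone, 12.4 kcal/mol less 3.8 kcal/mol gives 8.6 kcal/mol, 1.9 kcal/mol from the computed 10.5 kcal/mol: outside the count's margin of 1.4 kcal/mol. By the class's rule the estimate is 12.4 kcal/mol less 2.5 kcal/mol, or 9.9 kcal/mol: a gap of 0.6 kcal/mol to the computed 10.5 kcal/mol, outside that rule's margin of 0.5 kcal/mol; of the two the class's rule lands nearer. The def2-SVP basis is too small for the bonds of oxidised sulfur. This step's electronic reaction energy is better taken from ωB97M-V/def2-TZVP, which on the same geometries gives +19.7 kcal/mol.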